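A forecaster at this step could see the structures, the bonds that change, the level and the medium, and it could see no number of the calculation. The structures are these: `CCC(=O)c1cc[c:6](-[c:2]2[n:7][o:5][c:1](=O)[o:9]2)cn1>>CCC(=O)c1cc[c:6]([N:7]=[C:2]=[O:9])cn1.O=[C:1]=[O:5]`. The reactant carries a five-membered dioxazolone ring. Going round it, C2 is bonded to N7, N7 to O5, O5 to C1, C1 to O9 and O9 back to C2, and C1 also bears a carbonyl oxygen. C2 joins the ring to C6 of a pyridine ring, which bears a propanoyl group on the carbon next to the ring nitrogen. As drawn, C6-N7 forms, and C6-C2, N7-O5 and C1-O9 break. C2-O9 rises to a double bond in the isocyanate, and O5-C1 rises to a double bond in carbon dioxide.

As drawn, from left to right, this step is a loss of carbon dioxide from a dioxazolone to an isocyanate (the Lossen type).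

The forecaster reasoned that N7-O5 was the weakest link of the ring and that the motion would start there. The forecaster pictured C6 sliding from C2 onto N7 as that bond lengthened. The forecaster thought that the acyl group and the ring nitrogen would make the pyridyl group a somewhat reluctant migrator, and it expected a slightly raised barrier from them. The forecaster argued that forming a stable linear isocyanate and carbon dioxide from a weakly bonded ring would supply a very large driving force against this. The forecaster assumed that the ring would need heating but no extreme conditions, and it inferred its figure for the barrier from that balance. The forecaster expected C6-C2 to be clearly stretched beyond a normal single bond, with the pyridyl ring still bridging C2 and N7. The forecaster also expected N7-O5 to be well extended from its bonded length. The forecaster reasoned that bond breaking would be substantial while the new C6-N7 bond stayed long and carbon dioxide was not yet free, so it judged the transition state central.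

In the calculation, energies are given in electronic energy at ωB97X-D/def2-SVP//B3LYP-D3(BJ)/def2-SVP in the gas phase, unless something else is named, and a barrier is counted from the reactant at its lowest located minimum. The overall balance of the step is a reaction energy in electronic energy between the separate, relaxed molecules of the two sides at ωB97X-D/def2-SVP//B3LYP-D3(BJ)/def2-SVP in the gas phase that comes to -41.7 kcal/mol. How high the saddle point stands is the next question. On the geometries optimised at B3LYP-D3(BJ)/def2-SVP, the saddle point's and those of the minima on both sides, the barrier in electronic energy above the reactant at its lowest located minimum in the gas phase comes to 42.2 kcal/mol at B3LYP-D3(BJ)/def2-SVP, 41.4 kcal/mol at B3LYP-D3(BJ)/6-31G(d), 37.9 kcal/mol at B3LYP-D3(BJ)/def2-TZVP, 49.3 kcal/mol at M06-2X/def2-TZVP and 48.9 kcal/mol at ωB97X-D/def2-SVP. The blind forecast of 34.0 kcal/mol for the barrier in electronic energy above the reactant at its lowest located minimum at ωB97X-D/def2-SVP//B3LYP-D3(BJ)/def2-SVP in the gas phase lies 14.9 kcal/mol under the calculated value. The surrounding medium comes in next: going from the gas phase to the SMD (solvation model based on density) continuum model of acetonitrile at B3LYP-D3(BJ)/def2-SVP, in electronic energy, moves the barrier, counted from the reactant at its lowest located minimum, by 0.2 kcal/mol, which counts as about the same. Likewise, going from the gas phase to the SMD (solvation model based on density) continuum model of toluene at B3LYP-D3(BJ)/def2-SVP, in electronic energy, moves the barrier, counted from the reactant at its lowest located minimum, by 0.2 kcal/mol, which counts as about the same.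

The geometry begins with the bond that ties the pyridine ring to the dioxazolone. The optimised reactant has a C6-C2 distance of 1.46 Å at the reactant end of the path, and the transition state has a C6-C2 distance of 1.53 Å at the transition state. The forecast of 1.95 Å for C6-C2 is 0.42 Å longer than the calculated value. The ring bond between nitrogen and oxygen is the next to examine. The reactant end has an N7-O5 distance of 1.40 Å at the reactant end of the path, and the transition state has an N7-O5 distance of 1.91 Å at the transition state. The forecast of 1.80 Å for N7-O5 is 0.11 Å shorter than the calculated value and counts as a hit. Two bonds complete the geometry. The reactant end has a C1-O9 distance of 1.38 Å at the reactant end of the path, and the transition state has a C1-O9 distance of 2.21 Å at the transition state. The new bond to nitrogen appears with a C6-N7 distance of 2.16 Å, and the isocyanate has a C6-N7 distance of 1.38 Å at the product end of the path.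

How far each bond has travelled needs a measure: the bond orders are of Wiberg's kind, in the IAO basis and the charges are IAO charges, at B3LYP-D3(BJ)/def2-SVP. Among the ring oxygens, the computed structures have O9 with a charge of -0.30 e at the reactant end of the path and then O9 with a charge of -0.47 e at the transition state. The other ring oxygen appears as O5 with a charge of -0.20 e at the reactant end of the path and then O5 with a charge of -0.29 e at the transition state. Two other ring bonds stand as C2-O9 with a bond order of 1.53 and O5-C1 with a bond order of 1.68. For the bonds that form and break, the bond order of N7-O5 at the transition state, 0.36, is smaller than that of C6-C2, 0.85, and the bond order of C1-O9 at the transition state, 0.16, is smaller than that of N7-O5, 0.36. Progress puts these values on one scale. C6-N7 has covered 13% of the way to its product bond order at the transition state, and C6-C2 has covered 20% of the way to its product bond order. N7-O5 has covered 64% of the way to its product bond order, and C1-O9 has covered 84% of the way to its product bond order. By this measure the forecaster's guess that the motion would start at N7-O5 does not hold, since C1-O9 is further along at the transition state. Along the path N7-O5 changes before C6-C2, and along the path C1-O9 changes before C6-N7. Along the path the bonds change in one stage. On average the four forming and breaking bonds stand at 45% of their change in bond order at the transition state. The blind forecast that the transition state would be central holds: the saddle point is central.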